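`CC(=O)[CH:7]=[N+:1]=[N-:9].COC[C:4]#[C:6]C`

The diazo carbon C7 carries one hydrogen and one further group, and that group is the single difference between the two reactions. The acetyl member is drawn as `CC(=O)[CH:7]=[N+:1]=[N-:9].COC[C:4]#[C:6]C>>COC[C:4]1=[C:6](C)[C@H:7](C(C)=O)[N:1]=[N:9]1`, the ethyl member as `CC[CH:7]=[N+:1]=[N-:9].COC[C:4]#[C:6]C>>CC[C@H:7]1[N:1]=[N:9][C:4](COC)=[C:6]1C`. In the acetyl group a carbonyl carbon is bonded to C7; in the ethyl group a methylene carbon takes that place. The alkyne partner is the same in both: C4 bears the methoxymethyl group and C6 bears a methyl group. Two bonds form, C7-C6 and N9-C4, and a ring of five atoms closes. C7-N1 drops to a single bond, and C6-C4 drops to a double bond. The varied group therefore stands directly on an atom that gains a bond.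

What does the exchange of this group do to the barrier? How far has each new bond come at the transition state, and how does the charge on the reacting atoms compare? Energies are given in electronic energy at ωB97M-V/def2-TZVP//B3LYP-D3(BJ)/def2-SVP in the gas phase and a barrier is counted from the separated molecules, unless something else is named. For the exchange of acetyl by ethyl, from the acetyl member to the ethyl member the barrier in electronic energy above the separated molecules at ωB97M-V/def2-TZVP//B3LYP-D3(BJ)/def2-SVP in the gas phase goes down by 3.6 kcal/mol, from 18.5 kcal/mol to 14.9 kcal/mol.

At the transition state of each member the reacting atoms form a ring of five atoms, and the acetyl member has the s-trans arrangement of its carbonyl group. Charges are IAO charges and bond orders are Wiberg bond orders in the IAO basis, at B3LYP-D3(BJ)/def2-SVP. As for the position on the path, the transition state is early in both members.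

The varied group stands on C7. The bond to ask about now is C7-C6, and beside it the charge on its alkyne neighbour C4. In the calculation, the two members are about the same in the share of its change in bond order that C7-C6 has made and the charge on C4, all at the transition state. The other new bond, N9-C4, ends on the terminal nitrogen of the diazo unit. How far has it come? Here the share of its change in bond order that N9-C4 has made at the transition state of the ethyl member, 21%, is smaller than that at the transition state of the acetyl member, 27%.

Now the charges on the remaining reacting atoms. On the substituted carbon, the charge on C7 at the transition state of the acetyl member, -0.17 e, is more negative than that at the transition state of the ethyl member, -0.13 e. At the terminal nitrogen, the charge on N9 at the transition state of the acetyl member, -0.07 e, is more positive than that at the transition state of the ethyl member, -0.11 e. At the alkyne carbon that meets C7, the charge on C6 at the transition state of the acetyl member, -0.05 e, is more positive than that at the transition state of the ethyl member, -0.08 e.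

The step ends in the rings `COCC1=C(C)[C@H](C(C)=O)N=N1` and `CC[C@H]1N=NC(COC)=C1C`, each with a nitrogen-nitrogen double bond. For these two endpoints, the reaction energy in electronic energy between the separate, relaxed molecules of the two sides at ωB97M-V/def2-TZVP//B3LYP-D3(BJ)/def2-SVP in the gas phase for the ethyl member, -59.3 kcal/mol, is lower than that for the acetyl member, -49.5 kcal/mol.

For the geometry's own level, the barrier in electronic energy above the separated molecules at B3LYP-D3(BJ)/def2-SVP in the gas phase for the ethyl member, 11.7 kcal/mol, is lower than that for the acetyl member, 14.5 kcal/mol.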